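`O[C:6](O)=[O:4].C[C:5](C)=[NH:2]`

Two hydroxyl groups sit on C6 of carbonic acid, `O[C:6](O)=[O:4]`, next to its double bond to O4, and two methyl groups sit on C5 of the imine of acetone, `C[C:5](C)=[NH:2]`, next to its double bond to N2, which carries one hydrogen. The drawn product is `C[C:5]1(C)[O:4][C:6](O)(O)[NH:2]1`. This step is classed by the bonds that change in it: a carbon-nitrogen bond forms, a carbon-oxygen bond forms, a carbon-nitrogen double bond becomes a single bond and a carbon-oxygen double bond becomes a single bond; the other members are steps that start from two molecules, taken from a public data set and computed anew, that share this pattern. Of a structure only the changing bonds, and which of them have an atom in common, decide on membership; 9 non-hydrogen atoms is the largest member's size.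

Neither partner carries a formal charge as drawn. C6 is the carbonyl carbon of the acid and O4 its carbonyl oxygen; C5 is the imine carbon, bonded to two carbons and to N2, and it bears no hydrogen. Two bonds form between the partners. N2-C6 forms from the imine nitrogen to the carbonyl carbon, and C5-O4 forms from the carbonyl oxygen to the imine carbon. C6-O4 drops to a single bond, and C5-N2 drops to a single bond. The reacting atoms at the saddle point form a ring of four atoms. The product holds a new four-membered ring of C5, O4, C6 and N2, in which C6 now bears four single bonds: to its two hydroxyl groups, to O4 and to N2. C5 bears its two methyl groups, O4 and N2, and N2 bears its hydrogen between the two carbons.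

Both barriers are electronic energies in the gas phase, counted from the separated molecules, on geometries from B3LYP-D3(BJ)/def2-SVP. -2.0 kcal/mol: by so much this step's barrier moves from M06-2X/def2-TZVP, 46.9 kcal/mol, to ωB97M-V/def2-TZVP, 44.9 kcal/mol. Eight of ten of the 88 steps of its class computed alike show a move between -2.3 kcal/mol and -0.9 kcal/mol, with a median of -1.5 kcal/mol: this step lies inside that span. Take the barrier at M06-2X/def2-TZVP of a next step computed alike and add the median of its class; the barrier at ωB97M-V/def2-TZVP should lie within 0.8 kcal/mol of that: the sum lay that near in eight of ten or more of the steps counted. If nothing is added, this step's barrier at M06-2X/def2-TZVP is 2.0 kcal/mol off the one at ωB97M-V/def2-TZVP; the class's median added gives a sum of 45.4 kcal/mol, 0.5 kcal/mol away: within the allowance. This step is one of the 88 steps counted.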